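`c1ccc([C:11]2=[CH:5][CH:7]=[CH:6][CH2:12][CH2:4]2)nc1.[CH:3]#[CH:1]`

Bonds H12-C3, H4-C1, H12-C12 and C4-H4 are the ones to be made and broken in `c1ccc([C:11]2=[CH:5][CH:7]=[CH:6][CH2:12][CH2:4]2)nc1.[CH:3]#[CH:1]>>c1ccc(-[c:11]2[cH:4][cH:12][cH:6][cH:7][cH:5]2)nc1.[CH2:3]=[CH2:1]`. As drawn, from left to right, this step is a transfer of two hydrogens from a cyclohexadiene to an alkyne, drawn as one step. The ring molecule is a six-membered carbocycle whose double bonds are C11-C5 and C7-C6, linked by the single bond C5-C7. Its two saturated ring carbons, C12 and C4, are bonded to each other, and each carries two hydrogens. C12 has C6 as its other ring neighbour, and C4 has C11, which bears a pyridine ring through the carbon next to the pyridine nitrogen. The other molecule is ethyne: C3 and C1 are joined by a triple bond, and each bears one hydrogen. H12-C12 breaks and H12-C3 forms, while C4-H4 breaks and H4-C1 forms. The carbocycle becomes a benzene ring, in which C12 and C4 each bear one hydrogen. The ethyne becomes ethene, with a C3-C1 double bond and two hydrogens on each of C3 and C1. On geometries from B3LYP-D3(BJ)/def2-SVP throughout: electronic energies in the gas phase, with barriers from the separated molecules. The barrier of this step: 21.5 kcal/mol at B3LYP-D3(BJ)/def2-SVP; 32.3 kcal/mol at ωB97M-V/def2-TZVP; the move, +10.8 kcal/mol. Computed alike, 46 steps of its class show a median move of +11.0 kcal/mol; eight of ten of those steps lie between +10.8 kcal/mol and +11.4 kcal/mol: this step lies at the lower edge of that span. For a next step of this class computed alike, add the class's median to its barrier at B3LYP-D3(BJ)/def2-SVP and allow 0.4 kcal/mol either way for the barrier at ωB97M-V/def2-TZVP: in the class itself that held for eight of ten or more of the steps. With no median added, this step's two barriers, 21.5 kcal/mol and 32.3 kcal/mol, are 10.8 kcal/mol apart; the median puts the sum at 32.5 kcal/mol, a distance of 0.2 kcal/mol: within the allowance. This step is not among the 46 steps counted.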